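`Cl[C:5]#[N+:2][O-:9].CC/[CH:8]=[N:1]/C`

Both reactions share the imine `CC/C=N/C` and the same three-atom chain of C5, N2 and O9. The chloro member is drawn as `Cl[C:5]#[N+:2][O-:9].CC/[CH:8]=[N:1]/C>>CC[C@@H:8]1[O:9][N:2]=[C:5](Cl)[N:1]1C`, and the vinyl member as `C=C[C:5]#[N+:2][O-:9].CC/[CH:8]=[N:1]/C>>C=C[C:5]1=[N:2][O:9][C@@H:8](CC)[N:1]1C`. Two new bonds form in each, C5-N1 and O9-C8, and they close a ring of five atoms. N1-C8 drops to a single bond, and C5-N2 drops from a triple to a double bond.

What has been changed, and where does it sit? The one change is the group on C5: a chlorine atom in the chloro member, a vinyl group in the vinyl member. C5 is a reacting atom, and it gains a bond, the new C5-N1. What does this swap do to the barrier, and what does it do to the transition state?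

The barrier comes first. For the energies, unless the sentence names something else, read every energy as electronic energy at ωB97M-V/def2-TZVP on geometries from B3LYP-D3(BJ)/def2-SVP in the gas phase and every barrier as measured from the separated molecules. In the calculation, from the vinyl member to the chloro member the barrier in electronic energy above the separated molecules at ωB97M-V/def2-TZVP//B3LYP-D3(BJ)/def2-SVP in the gas phase goes down by 1.9 kcal/mol, from 9.5 kcal/mol to 7.6 kcal/mol.

Where on the path do the two saddle points sit? For the bonds, the bond orders are of Wiberg's kind, in the IAO basis, at B3LYP-D3(BJ)/def2-SVP. On position, the transition state is early in both members. And how far have the forming bonds come, and how evenly? Here the two members are about the same in the mean share of their change in bond order that the two forming bonds have made and the synchronicity, all at the transition state.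

How long is C5-N1, the bond on the changed carbon? The vinyl member has C5-N1 measuring 2.04 Å at the transition state of the vinyl member, and the chloro member has C5-N1 measuring 2.07 Å at the transition state of the chloro member.

How long is the other new bond, O9-C8? In the optimised structures, O9-C8 at the transition state of the vinyl member, 2.50 Å, is shorter than that bond at the transition state of the chloro member, 2.59 Å.

Where does each reaction end? Computed from both sides of the step, the reaction energy in electronic energy between the separate, relaxed molecules of the two sides at ωB97M-V/def2-TZVP//B3LYP-D3(BJ)/def2-SVP in the gas phase for the chloro member, -56.8 kcal/mol, is lower than that for the vinyl member, -44.9 kcal/mol. A second pair of computed barriers goes beside the first: the barrier in electronic energy above the separated molecules at B3LYP-D3(BJ)/def2-SVP in the gas phase for the vinyl member, 5.6 kcal/mol, is higher than that for the chloro member, 3.7 kcal/mol.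

Which distance at the transition state goes along with the barrier in this pair?

In this pair the lower barrier in electronic energy above the separated molecules at ωB97M-V/def2-TZVP//B3LYP-D3(BJ)/def2-SVP in the gas phase goes with the longer O9-C8 distance at the transition state.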